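Start with what the drawing shows, and trust nothing beyond it yet. The nitrile oxide `[CH:2]#[N+:5][O-:8]` carries a lone hydrogen on C2, with N5 in the middle and O8 at the other terminus. In `CC/[CH:3]=[CH:1]/[N+](=O)[O-]` the alkene carbon C1 bears the nitro group and C3 bears the ethyl group. The open question is which end of the nitrile oxide meets which alkene carbon, and two pairings are possible. On the path named nitro-bearing carbon at oxygen, C2-C3 and O8-C1 form: `[CH:2]#[N+:5][O-:8].CC/[CH:3]=[CH:1]/[N+](=O)[O-]>>CC[C@H:3]1[CH:2]=[N:5][O:8][C@@H:1]1[N+](=O)[O-]`. On the path named nitro-bearing carbon at carbon, C2-C1 and O8-C3 form: `[CH:2]#[N+:5][O-:8].CC/[CH:3]=[CH:1]/[N+](=O)[O-]>>CC[C@H:3]1[O:8][N:5]=[CH:2][C@@H:1]1[N+](=O)[O-]`. On either path C1-C3 drops to a single bond and C2-N5 drops from a triple to a double bond. Both products hold a five-membered ring, and they differ in what stands next to the nitro-bearing carbon: O8 in `CC[C@H:3]1[CH:2]=[N:5][O:8][C@@H:1]1[N+](=O)[O-]`, C2 in `CC[C@H]1ON=C[C@@H]1[N+](=O)[O-]`.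

What could one say from the structures alone? The forecaster reasoned that the filled orbital of the nitrile oxide would push into the empty orbital of the alkene. The forecaster expected that this empty orbital would have its largest coefficient at C3. It reasoned, mistakenly, that the filled orbital would be polarized toward C2, whereas in a nitrile oxide that orbital is largest on the oxygen. On that mistaken premise, it thought that matching the two large ends would put C2 on C3 and leave O8 to close on C1. The forecaster argued that the nitro-bearing carbon should prefer the oxygen terminus. The forecaster expected that the path with the nitro-bearing carbon at oxygen would have the lower barrier. The forecaster judged that the gap between the two barriers would be clear but not huge.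

A word on the energies first: the level is ωB97M-V/def2-TZVP//B3LYP-D3(BJ)/def2-SVP in the gas phase and the energies are given in electronic energy, unless something else is named; a barrier is counted from the separated molecules. As to the order of the two barriers, the blind forecast that the nitro-bearing carbon at oxygen path would have the lower barrier does not hold: the barrier in electronic energy above the separated molecules at ωB97M-V/def2-TZVP//B3LYP-D3(BJ)/def2-SVP in the gas phase on the nitro-bearing carbon at carbon path, 13.2 kcal/mol, is lower than that on the nitro-bearing carbon at oxygen path, 14.8 kcal/mol. The blind forecast of 2.5 kcal/mol for the gap by which the nitro-bearing carbon at oxygen path would lie below the other, both barriers taken in electronic energy above the separated molecules at ωB97M-V/def2-TZVP//B3LYP-D3(BJ)/def2-SVP in the gas phase, came out 4.1 kcal/mol too large. The plain result, then, in the calculation's terms: the nitro-bearing carbon at carbon path is favoured over the nitro-bearing carbon at oxygen path, of the paths computed, and the barrier in electronic energy above the separated molecules at ωB97M-V/def2-TZVP//B3LYP-D3(BJ)/def2-SVP in the gas phase of the nitro-bearing carbon at oxygen path lies 1.6 kcal/mol above that of the nitro-bearing carbon at carbon path.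

What distinguishes the two transition states? Any statement on how far a bond has come needs its own convention: bond orders are Wiberg bond orders in the IAO basis and charges are IAO charges, at B3LYP-D3(BJ)/def2-SVP. Take the geometry of each saddle point in turn. The optimised structure shows lengths of 2.11 Å for C2-C3 and 2.38 Å for O8-C1 at the transition state of the nitro-bearing carbon at oxygen path. At the transition state of the nitro-bearing carbon at oxygen path, C2-C3 is further along than O8-C1. Its rival has lengths of 2.20 Å for C2-C1 and 2.25 Å for O8-C3 at the transition state of the nitro-bearing carbon at carbon path. At the transition state of the nitro-bearing carbon at carbon path, C2-C1 and O8-C3 are about equally far along. And where on the way to the products do these structures stand? The transition state is early in both paths.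

Can the charges on the reacting atoms tell the two apart? At the dipole carbon, the charge on C2 at the transition state of the nitro-bearing carbon at carbon path, -0.12 e, and that at the transition state of the nitro-bearing carbon at oxygen path, -0.13 e, are about the same. At the oxygen terminus, the charge on O8 at the transition state of the nitro-bearing carbon at carbon path, -0.30 e, is more negative than that at the transition state of the nitro-bearing carbon at oxygen path, -0.27 e. On the alkene carbons, the saddle point with oxygen at the nitro-bearing carbon carries -0.10 e on C1 at the transition state of the nitro-bearing carbon at oxygen path and -0.11 e on C3. Its rival carries -0.14 e on C1 at the transition state of the nitro-bearing carbon at carbon path and -0.06 e on C3.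

Two checks remain for a sceptic. How do the closed rings compare with each other? The reaction energy in electronic energy between the separate, relaxed molecules of the two sides at ωB97M-V/def2-TZVP//B3LYP-D3(BJ)/def2-SVP in the gas phase on the nitro-bearing carbon at oxygen path, -48.5 kcal/mol, is lower than that on the nitro-bearing carbon at carbon path, -47.1 kcal/mol. And what do the energies from the geometry step alone say about the two barriers? The barrier in electronic energy above the separated molecules at B3LYP-D3(BJ)/def2-SVP in the gas phase on the nitro-bearing carbon at carbon path, 9.4 kcal/mol, and that on the nitro-bearing carbon at oxygen path, 10.2 kcal/mol, are about the same.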